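`O=[C:6]=[CH:1]Cl.COC(=O)OC[CH:2]=[O:5]>>COC(=O)OC[C@H:2]1[C@H:1](Cl)[C:6](=O)[O:5]1`

`O=[C:6]=[CH:1]Cl.FC[CH:2]=[O:5]>>O=[C:6]1[C@@H:1](Cl)[C@H:2](CF)[O:5]1`

As drawn, from left to right, either reaction is a [2+2] cycloaddition of a ketene with a carbonyl compound to a beta-lactone.

One group separates the two reactions: the methoxycarbonyloxy member has a methoxycarbonyloxy group where the fluoro member has a fluorine atom. That group hangs on the methylene carbon of the aldehyde, the carbon next to C2, and stands on no reacting atom itself. The other partner is the same in both: chloroketene, with C6 as its central carbon, double-bonded to C1 and to its own oxygen, and with C1 carrying the chlorine and one hydrogen. In the fluoro member the aldehyde is fluoroacetaldehyde. In the methoxycarbonyloxy member the methylene carbon of the aldehyde is tied through an oxygen to a carbonyl that bears a methoxy group. In both, C2 is the aldehyde carbon and O5 its oxygen. Two bonds form, C1-C2 and C6-O5. No bond breaks as drawn: C1-C6 drops to a single bond, and C2-O5 drops to a single bond. Each product holds a four-membered ring with one oxygen in it. There C6 is the ring carbonyl carbon, C1 keeps the chlorine, and C2 keeps the methylene carbon with its group.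

Each structure is the one optimised in the gas phase, with the solvent model added by a single-point calculation; for either member a barrier is the height above the separated molecules; all barriers here are electronic energies from one level, B3LYP-D3(BJ)/def2-SVP; gaps of 1.0 kcal/mol or less are left uncalled.

The methoxycarbonyloxy member comes to a barrier of 11.8 kcal/mol in the gas phase, the fluoro member to one of 13.5 kcal/mol: the methoxycarbonyloxy member has the lower barrier, by 1.7 kcal/mol.

For the methoxycarbonyloxy member the barrier in a conductor-like polarizable continuum model of toluene is 13.3 kcal/mol, for the fluoro member it is 13.2 kcal/mol; the gap, 0.1 kcal/mol, is too close to call.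

Going from the gas phase to the conductor-like model of toluene, the barrier of the methoxycarbonyloxy member moves by +1.5 kcal/mol, that of the fluoro member by -0.3 kcal/mol; taken as the fluoro member's barrier less the methoxycarbonyloxy member's, the gap is +1.7 kcal/mol in the gas phase and -0.1 kcal/mol in the conductor-like model of toluene, a move of 1.8 kcal/mol.

Among 458 counted pairs that 356 reactions of the class form, the median size of a barrier's move is 0.5 kcal/mol, that of a gap's move 0.3 kcal/mol; 0.7 kcal/mol or less is the move of eight gaps in ten; 335 of the pairs have a gap that is called in the gas phase: in the conductor-like model of toluene the order is kept in 318 of these, turned round in none and too close to call in 17; this pair is among those counted.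

For a further pair of this class, carry the gap over from the gas phase to the conductor-like model of toluene unchanged and allow 0.7 kcal/mol, which covers eight cases of ten; the barriers themselves move somewhat further: 0.5 kcal/mol in the median against 0.3 kcal/mol, less than twice as far; these numbers are on the change of medium alone, not on how true the continuum model is.

For this pair the gap's move is 1.8 kcal/mol: beyond the 0.7 kcal/mol that covers eight cases of ten; and the order that is called in the gas phase cannot be called in the conductor-like model of toluene.

How often such an estimate holds was counted on some computed cases of the class; for further cases it may hold less often.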